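What could the forecaster see of this step, and what could it not? The forecaster had the drawn structures, the list of changing bonds, the level and the medium, and it had no number of the calculation. The reaction as drawn is `C[NH:9][CH2:1]C.N/[N:5]=[CH:6]/N>>C[NH:9][C@H:6](N)[N:5](N)[CH2:1]C`. Partner A is `N/[CH:6]=[N:5]/N`, which bears N5 and C6, and partner B is `C[CH2:1][NH:9]C`, which bears C1 and N9.

Which bonds are at stake? Two bonds form, C1-N5 and N9-C6, while C1-N9 breaks and C6-N5 drops to a single bond. The methylene carbon C1 moves from one nitrogen to the other. The reacting atoms C1, N9, C6 and N5 make up a ring of four atoms at the transition state.

How costly should such an exchange be? The forecaster reasoned that a four-centre exchange of this kind would be expensive. C1 would have to bond partly to both N5 and N9 at once, like the carbon of a nucleophilic substitution. The forecaster judged N5 a poor nucleophile, and it thought N9 would leave with no stabilisation as an anion. The forecaster thought C6 already electron rich from its amino group and the one on N5, and it expected C6 to resist a fourth substituent. The small ring should force poor overlap at both new bonds. The forecaster concluded that the step would be costly, and it named a figure for the barrier.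

What should the transition state look like? The forecaster expected both new bonds to be partly formed to a like degree, and it assigned a length to each. C1-N5 should be the longer of the two, with the carbon end flatter and more extended. The forecaster pictured the transition state near the middle of the path, with C1-N9 stretched to a like extent.

Where do the atoms stand at the saddle point? The optimised structure has an N9-C6 distance of 1.51 Å at the transition state. The forecast of 1.95 Å for N9-C6 was 0.44 Å too long.

And the other new bond? The same structure shows a C1-N5 distance of 2.35 Å. The forecast of 2.10 Å for C1-N5 was 0.25 Å too short.

What has become of the old bond? The calculation has a C1-N9 distance of 1.45 Å at the reactant end of the path and then a C1-N9 distance of 2.09 Å at the transition state. The saddle point carries a single imaginary frequency of 486i cm-1, and the path runs in one stage.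

How far has each bond come at that point? By bond order is meant the Wiberg bond order in the IAO basis, by charge the IAO charge, at B3LYP-D3(BJ)/def2-SVP. The saddle point carries an N9-C6 bond order of 0.86 at the transition state, a C1-N5 bond order of 0.41 and a C1-N9 bond order of 0.43. N9-C6 stands at 89% of its change in bond order, C1-N5 stands at 42% of its change in bond order and C1-N9 stands at 58% of its change in bond order. The two new bonds are formed less evenly than the forecaster expected, with N9-C6 ahead of C1-N5. On average the three forming and breaking bonds stand at 63% of their change in bond order. The blind forecast that the transition state would be central does not hold: the transition state is late.

Which way does charge move between the partners? Partner A has taken up 0.22 e of charge at the transition state, and partner B has given up 0.22 e of charge at the transition state.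

What does the step cost in energy? The level is ωB97M-V/def2-TZVP//B3LYP-D3(BJ)/def2-SVP in the gas phase and the energies are given in electronic energy, unless something else is named; a barrier is counted from the complex of the two partners. The electronic distortion energy of partner A at B3LYP-D3(BJ)/def2-SVP in the gas phase, 33.0 kcal/mol, is smaller than that of partner B, 67.7 kcal/mol. The two partners, once distorted, meet with an electronic interaction energy of -26.3 kcal/mol between the two distorted partners at the transition state at B3LYP-D3(BJ)/def2-SVP in the gas phase. The two ends of the path are joined by a reaction energy in electronic energy between the minima at the two ends of the path at ωB97M-V/def2-TZVP//B3LYP-D3(BJ)/def2-SVP in the gas phase that comes to -0.5 kcal/mol.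

How high, then, is the saddle point? With the saddle point and the minima on both sides kept as optimised at B3LYP-D3(BJ)/def2-SVP, the barrier in electronic energy above the complex of the two partners in the gas phase comes to 83.6 kcal/mol at B3LYP-D3(BJ)/def2-SVP, 87.1 kcal/mol at M06-2X/def2-TZVP and 85.7 kcal/mol at ωB97M-V/def2-TZVP. The blind forecast of 50.0 kcal/mol for the barrier in electronic energy above the complex of the two partners at ωB97M-V/def2-TZVP//B3LYP-D3(BJ)/def2-SVP in the gas phase was 35.7 kcal/mol too low.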